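For the step `CO[C:5]([CH:4]=[CH2:9])=[CH2:6].O=C[C:1]#[C:2]c1ccccc1>>CO[C:5]1=[CH:4][CH2:9][C:1](C=O)=[C:2](c2ccccc2)[CH2:6]1`, how high is the barrier, and how far does that number differ from one level of theory to another?

Two bonds have to be made: C9-C1 forms and C6-C2 forms. No bond has to be broken. The diene `[CH2:9]=[CH:4][C:5](=[CH2:6])OC` offers its two end carbons, C9 and C6, and the alkyne `O=C[C:1]#[C:2]c1ccccc1` offers C1 and C2. Within the diene, C9-C4 drops to a single bond, C5-C6 drops to a single bond, and C4-C5 rises to a double bond. In the alkyne, C1-C2 drops to a double bond. The aldehyde group stands on C1, the phenyl group on C2 and the methoxy group on C5. The product `CO[C:5]1=[CH:4][CH2:9][C:1](C=O)=[C:2](c2ccccc2)[CH2:6]1` has a six-membered ring of carbon atoms: C1, C2, C6, C5, C4 and C9. At the saddle point the reacting atoms form a ring of six atoms.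

The step drawn here, read from left to right, is a Diels-Alder reaction with an alkyne as the dienophile. Turning an acyl group about its bond to the alkyne carbon can give more than one saddle point, and only one of them is given here, so its barrier is not shown to be the lowest; a check of eight reactions of amide, aldehyde, trifluoromethyl ketone and diester alkynes (b3lyp-d3bj with def2-svp, up to five starts each) found two to four, the two lowest about the same in height on six, close on two.

The saddle point and the minima on both sides were optimised at B3LYP-D3(BJ)/def2-SVP in the gas phase, and every other level here is a single point on those geometries. What does another level do to the barrier of this one saddle point, and in which direction? How high is the barrier at each level? And what becomes of the reaction energy?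

For the energies that now come, the level is B3LYP-D3(BJ)/def2-SVP in the gas phase, the energies are given in electronic energy and a barrier is counted from the separated molecules, unless something else is named. The first shift keeps the functional and exchanges the basis set: going from B3LYP-D3(BJ)/def2-SVP to B3LYP-D3(BJ)/def2-TZVP//B3LYP-D3(BJ)/def2-SVP, in electronic energy in the gas phase, raises the barrier, counted from the separated molecules, by 2.4 kcal/mol. The second shift exchanges both functional and basis set: going from B3LYP-D3(BJ)/def2-SVP to ωB97X-D/6-311+G(d,p)//B3LYP-D3(BJ)/def2-SVP, in electronic energy in the gas phase, raises the barrier, counted from the separated molecules, by 4.7 kcal/mol.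

Now the heights themselves: keeping the structures of the saddle point and of the minima on both sides as B3LYP-D3(BJ)/def2-SVP gave them, the barrier in electronic energy above the separated molecules in the gas phase is 14.9 kcal/mol at B3LYP-D3(BJ)/def2-SVP, 17.3 kcal/mol at B3LYP-D3(BJ)/def2-TZVP and 19.6 kcal/mol at ωB97X-D/6-311+G(d,p).

Now the reaction energies, taken through the levels in the same order. The step has a reaction energy of -66.6 kcal/mol at B3LYP-D3(BJ)/def2-SVP in the gas phase, in electronic energy, between the separate, relaxed molecules of the two sides. Next comes a reaction energy of -58.7 kcal/mol at B3LYP-D3(BJ)/def2-TZVP//B3LYP-D3(BJ)/def2-SVP in the gas phase, in electronic energy, between the separate, relaxed molecules of the two sides. The third entry is a reaction energy of -67.1 kcal/mol at ωB97X-D/6-311+G(d,p)//B3LYP-D3(BJ)/def2-SVP in the gas phase, in electronic energy, between the separate, relaxed molecules of the two sides.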